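Draw `COc1ccc([C:3]2=[CH:8][C@@H:1](C)[C:2](=[O:4])[CH2:9]2)cc1` and you have a five-membered ring ketone with one double bond in the ring. C2 is the carbonyl carbon and carries O4. On one side of C2 stands C1, which carries a methyl group and one hydrogen. On the other side stands C9, a plain methylene. C3 carries the methoxyphenyl group and is joined to C9, and its double bond runs to C8, the ring carbon next to C1.

The bond changes are the same on both paths. C1-C2 breaks and C9-C2 breaks, and C2 leaves with O4 as carbon monoxide. C1-C8 rises to a double bond, C3-C9 rises to a double bond, C2-O4 rises to a triple bond, and C8-C3 drops to a single bond. The drawn reactants differ in the hand of C1: `COc1ccc(C2=C[C@@H](C)C(=O)C2)cc1` on the Z-alkene path and `COc1ccc(C2=C[C@H](C)C(=O)C2)cc1` on the E-alkene path. These are mirror images, and either enantiomer can take either path. What separates the paths is the geometry of the new double bond in the diene. The Z-alkene path gives `C=C(/C=C\C)c1ccc(OC)cc1` and the E-alkene path gives `C=C(/C=C/C)c1ccc(OC)cc1`, each with carbon monoxide.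

The forecaster reasoned that the methyl group on C1 would turn inward on the Z-alkene path and outward on the E-alkene path. It reasoned that the inward turn would bring the methyl hydrogens close to the departing carbonyl fragment and then to the groups on C3. The forecaster expected that the methyl group sitting against C3 would twist the diene out of flatness and weaken its conjugation. The forecaster expected that the E-alkene path would have the lower barrier. The forecaster judged that the aryl group on C3 would add to the penalty for the inward turn, and it guessed a size for the gap from that.

Unless something else is named, an energy here is an electronic energy at ωB97M-V/def2-TZVP on geometries from B3LYP-D3(BJ)/def2-SVP in the gas phase, and a barrier is counted from the reactant at its lowest located minimum. The blind forecast that the E-alkene path would have the lower barrier holds: the barrier in electronic energy above the reactant at its lowest located minimum at ωB97M-V/def2-TZVP//B3LYP-D3(BJ)/def2-SVP in the gas phase on the Z-alkene path, 60.7 kcal/mol, is higher than that on the E-alkene path, 55.2 kcal/mol. As for the size of the gap, the blind forecast of 4.0 kcal/mol for the gap by which the E-alkene path would lie below the other, both barriers taken in electronic energy above the reactant at its lowest located minimum at ωB97M-V/def2-TZVP//B3LYP-D3(BJ)/def2-SVP in the gas phase, came out 1.5 kcal/mol too small, which counts as a hit.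

The E-alkene path is favoured over the Z-alkene path, of the paths computed. As a single figure, the barrier in electronic energy above the reactant at its lowest located minimum at ωB97M-V/def2-TZVP//B3LYP-D3(BJ)/def2-SVP in the gas phase of the Z-alkene path lies 5.5 kcal/mol above that of the E-alkene path.

What do the two transition states look like? By bond order is meant the Wiberg bond order in the IAO basis, by charge the IAO charge, at B3LYP-D3(BJ)/def2-SVP. The two paths are about the same in the mean share of their change in bond order that the two breaking bonds have made, the charge on C1, the charge on C9 and the charge on C2, all at the transition state. The balance between the two breaking bonds comes next. The synchronicity at the Z-alkene transition state, 1.00, is larger than that at the E-alkene transition state, 0.94. Bond by bond, C1-C2 and C9-C2 are about equally far along at the Z-alkene transition state.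

What of the finished products, each diene with its carbon monoxide? The reaction energy in electronic energy between the separate, relaxed molecules of the two sides at ωB97M-V/def2-TZVP//B3LYP-D3(BJ)/def2-SVP in the gas phase on the E-alkene path, 25.3 kcal/mol, is lower than that on the Z-alkene path, 27.7 kcal/mol. Last, the two barriers from the geometry calculation: the barrier in electronic energy above the reactant at its lowest located minimum at B3LYP-D3(BJ)/def2-SVP in the gas phase on the Z-alkene path, 58.1 kcal/mol, is higher than that on the E-alkene path, 53.0 kcal/mol.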